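`[C-:3]#[O+:1].C=[C:7](O)[NH2:8]`

The question is what barrier the step drawn here has at two levels of theory, and where it stands among steps of its kind. C7 bears a hydroxyl group, an amino group through N8 and a methylene end, and its partner is carbon monoxide, in the reaction `[C-:3]#[O+:1].C=[C:7](O)[NH2:8]>>C=[C:7](O)[C:3](=[O:1])[NH2:8]`. A carbon-carbon bond forms, a carbon-nitrogen bond forms, a carbon-nitrogen bond breaks and a carbon-oxygen triple bond becomes a double bond: this pattern the step shares with the other members of its class, steps that start from two molecules, all from a public data set, all recomputed alike. Of a structure only the changing bonds, and which of them have an atom in common, decide on membership; 10 non-hydrogen atoms is the largest member's size. Carbon monoxide, `[C-:3]#[O+:1]`, has C3 and O1 joined by a triple bond, with the formal negative charge on C3 and the formal positive charge on O1. The other molecule, `C=[C:7]([NH2:8])O`, is an enol in which C7 is the substituted alkene carbon, and N8 is attached to C7 by a single bond. Two bonds form at C3: C3-C7 and C3-N8. C7-N8 breaks, so the amino group passes from C7 to C3. C3-O1 drops to a double bond. At the saddle point C3, C7 and N8 form a three-membered ring, and O1 lies outside it. The product, `C=[C:7](O)[C:3]([NH2:8])=[O:1]`, is an amide whose new carbonyl carbon C3 bears O1, N8 and C7. Gas phase, electronic energies, barriers from the separated molecules; the geometries come from B3LYP-D3(BJ)/def2-SVP. Between B3LYP-D3(BJ)/def2-SVP and ωB97M-V/def2-TZVP this step's barrier moves by +11.1 kcal/mol: from 65.0 kcal/mol to 76.1 kcal/mol. That move has a median of +8.7 kcal/mol in its class (68 steps computed alike) and runs from +6.4 kcal/mol to +11.5 kcal/mol in eight of ten: this step lies inside that span. What carries over to a next step computed alike is the barrier at B3LYP-D3(BJ)/def2-SVP plus the class's median, with an allowance of 2.8 kcal/mol, as an estimate of the barrier at ωB97M-V/def2-TZVP: eight of ten or more of the counted steps lay inside. This step's own barriers, 65.0 kcal/mol at B3LYP-D3(BJ)/def2-SVP and 76.1 kcal/mol at ωB97M-V/def2-TZVP, differ by 11.1 kcal/mol; once the median is added the distance is 2.4 kcal/mol (the sum: 73.7 kcal/mol): within the allowance. This step is itself among the 68 steps counted.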